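`[Rh+2:5]<-1<-2<-3<-4(<-[n:4]5c(nc6c(n(C)c(=O)nc-6n5CCCC)=O)-c5oc(C)c[cH:1]5)([O:2]C(C)=[O:3])<-[c-]5(C)[c]4([c]3(C)[c]1([c]25C)C)C`

Groups next to the metal first. Rh5 carries N4, a ring nitrogen of a fused bicyclic heterocycle with a butyl chain on the neighbouring nitrogen, and a methylfuran hangs off the carbon beside N4, with C1 as the furan carbon that bears H1. `[Rh+2:5]<-1<-2<-3<-4(<-[n:4]5c(nc6c(n(C)c(=O)nc-6n5CCCC)=O)-c5oc(C)c[cH:1]5)([O:2]C(C)=[O:3])<-[c-]5(C)[c]4([c]3(C)[c]1([c]25C)C)C>>[Rh+2:5]<-1<-2<-3<-45(<-[O:2]=C([OH:3])C)(<-[n:4]6n(CCCC)c7nc(=O)n(C)c(=O)c-7nc6-c6[c:1]5cc(o6)C)<-[c]5([c]1(C)[c-]2([c]3([c]54C)C)C)C` The ligands of Rh5 at the start include pentamethylcyclopentadienyl and acetate. At the start C1 is within reach of Rh5, a contact that is not drawn. The change drawn is a metalation of an aromatic carbon by rhodium, with the proton passed to a bound carboxylate. In the drawing Rh5-C1 and H1-O3 form while C1-H1 breaks. At the end of the step, Rh5, N4, the carbon beside it, the furan carbon it carries and C1 make a five-membered ring, and the acetate has become acetic acid held through O2, with the former H1 on O3. Bookkeeping for the model comes next. Behind geometries and energies stands a neural network potential, OrbMol v2. The complex holds one positive charge in all, with no counterion. The start is the form with one carboxylate arm free, and the cost of getting there from the chelate is not counted.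

The forecaster had the drawing, the type of step and a note on the start, and no number. It read the reactant as a pre-organised side-on complex with the free carbonyl oxygen O3 waiting to take H1, and reasoned that much of the cost of bringing the carbon to the metal was already paid, leaving a modest barrier, mainly the loss of a weak carbon-hydrogen contact plus some strain in completing the five-membered ring through N4 and the furan. The cationic metal, it thought, acidified H1 and the electron-rich furan donated well to rhodium, while C1 sat at a less activated furan position that the chelate still placed well. The product looked close to thermoneutral and slightly downhill, with a strong rhodium-carbon bond, a chelate, acetic acid still bound through its carbonyl oxygen O2, and perhaps a weak hydrogen bond from the new hydroxyl O3-H1. For the saddle point the forecaster pictured a fairly balanced proton transfer. The metal-carbon bond was taken as nearly formed, only a little longer than in the product. C1-H1 was taken as well stretched, with the proton about midway to O3.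

Now the calculation, beginning with the correction layer. OrbMol v2 was fitted to ωB97M-V/def2-TZVPD; a small network taught at that level on like steps corrected the electronic energies. Electronic energies include no zero-point energy, and a hydrogen moves in this step. The scale is gas-phase electronic energy, from the starting form. The path runs through a saddle point 10.9 kcal/mol above the start. The barrier comes from one starting conformer. The final form faces an activation barrier of 13.7 kcal/mol for the way back. The step ends 2.8 kcal/mol below its start. Scoring the forecast on energy: for the barrier the forecast was 9.0 kcal/mol, 1.9 kcal/mol too low. For the end minus the start the forecast stood at -3.0 kcal/mol, 0.2 kcal/mol too low.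

Now the atoms along the path, starting with the carbon and the metal. Rh5-C1 runs from 2.56 Å through 2.20 Å at the top of the barrier to 2.04 Å. The travelling hydrogen comes next. C1-H1 is 1.08 Å in the starting form and 1.34 Å at the top of the barrier. At the top of the barrier H1-O3 is 1.30 Å, in the final form 0.99 Å. The angle C1-H1-O3 measures 171° at the top of the barrier. The remaining contacts on the metal go in the notebook too. Rh5-N4 is 2.20 Å in the starting form, 2.19 Å at the top of the barrier and 2.19 Å in the final form. In the starting form Rh5-O2 is 2.05 Å, at the top of the barrier 2.10 Å, in the final form 2.16 Å. At the top of the barrier the angle N4-Rh5-C1 is 77°, in the final form 78°. The angle O2-Rh5-C1 measures 99° at the top of the barrier. Last, the distances the forecaster committed to. For Rh5-C1 in the transition structure the guess, 2.20 Å, equals what was computed. The guess for C1-H1 at the saddle, 1.36 Å, ended up 0.02 Å too long.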